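Start with the groups around the ring in this step: `CC(C)[C:1]1=[CH:9][C:3](=O)[C@H:7]1C>>CC(C)/[C:1]([CH:9]=[C:3]=O)=[CH:7]/C`. What sits where? On the left you have a four-membered ring made of four carbons, so walk round it atom by atom. C1 carries the isopropyl group and is double-bonded to C9. C9 bears one hydrogen and is joined to C3. C3 is the carbonyl carbon, with its oxygen outside the ring. C7 carries a methyl group and one hydrogen, it is a stereocentre as drawn, and it is bonded to both C3 and C1.

Now look at the right-hand structure. What has gone? The ring has, and you can see where it has opened: C3 and C7 are apart. So C3-C7 breaks, the single bond between the carbonyl carbon and the carbon with the methyl group. What becomes of the other bonds? Follow the chain from C7 through C1 and C9 to C3 and its oxygen. C3 now carries double bonds to its oxygen and to C9. That unit is a ketene. So C3-C9 rises to a double bond, C9-C1 drops to a single bond, and C1-C7 rises to a double bond. C7 has stopped being a stereocentre and is now a carbon of that double bond, still with its methyl group and its hydrogen. No bond forms between atoms that were apart, and no hydrogen moves: C9 and C7 each keep theirs. You are looking at one molecule turning into an isomer of itself, with its ring opened.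

How high is the pass on the way there?

Energies are electronic, at B3LYP-D3(BJ)/def2-SVP; the barrier is counted from the minimum at the reactant end of the path; each number in a solvent rests on single points at the gas-phase geometries and is set against the gas phase; 0.5 kcal/mol or less counts as about the same. For this ring opening the calculation gives a barrier of 29.9 kcal/mol in the gas phase. In acetonitrile the conductor-like model raises the barrier by 2.0 kcal/mol and SMD raises it by 2.3 kcal/mol. In toluene the conductor-like model raises the barrier by 1.1 kcal/mol and SMD raises it by 1.4 kcal/mol. Acetonitrile leaves the barrier 0.9 kcal/mol above where toluene leaves it, both in the conductor-like model. By charge is meant the IAO charge. The labelled atoms are C1, C3, C7 and C9 of the drawn reactant, and at them C3-C7 breaks, C3-C9 and C1-C7 rise to double bonds, and C9-C1 drops to a single bond. The labelled atoms bear 0.17 e more charge, whatever its sign, at the transition state than at the reactant end of the path. In every 100 steps computed alike whose labelled atoms bear over 0.10 e more charge, signs aside, at the transition state, acetonitrile in the conductor-like model lowers the barrier in 64, raises it in 16 and leaves it about the same in 20: this step belongs to the 16 with the higher barrier; in SMD acetonitrile raises this step's barrier.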